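I begin with the drawing and commit to what it shows. Here is the methylsulfonyl member: `CS(=O)(=O)[N:3]=[N+:5]=[N-:8].c1coc([C:4]#[CH:6])c1>>CS(=O)(=O)[n:3]1[n:5][n:8][c:4](-c2ccco2)[cH:6]1`. And here is the pentafluorophenyl member: `Fc1c(F)c(F)c([N:3]=[N+:5]=[N-:8])c(F)c1F.c1coc([C:4]#[CH:6])c1>>Fc1c(F)c(F)c(-[n:3]2[n:5][n:8][c:4](-c3ccco3)[cH:6]2)c(F)c1F`. The alkyne is the same in both. The furyl ring sits on C4, and C6 is the terminal carbon with its hydrogen. In the azide, N3 carries the group, N5 stands in the middle and N8 is the open end. N3 must form a bond to C6. N8 must form a bond to C4. That closes a ring.

Now the one change. It sits directly on N3, an atom that gains a bond. Methylsulfonyl is joined to N3 through sulfur, and pentafluorophenyl is joined to N3 through a ring carbon.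

What would the structures lead one to expect? The forecaster expected the methylsulfonyl group to pull electron density straight out of the azide. The forecaster reasoned that N3 would become strongly electrophilic and would suit C6 well, but this mistook N3 for the electrophilic end, which in an azide is the terminal nitrogen, N8. The forecaster reasoned that the pentafluorophenyl group would withdraw mainly through its fluorines at a distance. The forecaster thought that the ring would partly donate back into the azide. The forecaster reasoned that an aryl azide would lose some conjugation on bending. The forecaster concluded that the methylsulfonyl member should have the lower barrier and that a clear gap should separate the two.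

Unless something else is named, an energy here is an electronic energy at ωB97M-V/def2-TZVP on geometries from B3LYP-D3(BJ)/def2-SVP in the gas phase and a barrier is counted from the separated molecules. The blind forecast that the methylsulfonyl member would have the lower barrier does not hold: the barrier in electronic energy above the separated molecules at ωB97M-V/def2-TZVP//B3LYP-D3(BJ)/def2-SVP in the gas phase for the pentafluorophenyl member, 17.1 kcal/mol, is lower than that for the methylsulfonyl member, 19.0 kcal/mol. On the gap, the blind forecast of 3.0 kcal/mol for the gap by which the methylsulfonyl member would lie below the other, both barriers taken in electronic energy above the separated molecules at ωB97M-V/def2-TZVP//B3LYP-D3(BJ)/def2-SVP in the gas phase, came out 4.9 kcal/mol too large. Going from one member to the other, the barrier in electronic energy above the separated molecules at ωB97M-V/def2-TZVP//B3LYP-D3(BJ)/def2-SVP in the gas phase of the pentafluorophenyl member lies 1.9 kcal/mol below that of the methylsulfonyl member.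

Now I go to the saddle points. The group sits on N3. I ask about N3-C6 next. In the calculation, N3-C6 at the transition state of the methylsulfonyl member, 2.16 Å, is shorter than that bond at the transition state of the pentafluorophenyl member, 2.21 Å. The other end of the azide is N8. I take N8-C4 then. The optimised structures have it this way round: N8-C4 at the transition state of the methylsulfonyl member, 2.24 Å, is longer than that bond at the transition state of the pentafluorophenyl member, 2.16 Å.

I look inside each member in turn. For the methylsulfonyl member, N3-C6 at the transition state of the methylsulfonyl member, 2.16 Å, is shorter than N8-C4, 2.24 Å. For the pentafluorophenyl member, N8-C4 at the transition state of the pentafluorophenyl member, 2.16 Å, is shorter than N3-C6, 2.21 Å.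

How far has each bond come? By bond order is meant the Wiberg bond order in the IAO basis, at B3LYP-D3(BJ)/def2-SVP. N3-C6 and N8-C4 are about equally far along at the transition state of the methylsulfonyl member. N8-C4 and N3-C6 are about equally far along at the transition state of the pentafluorophenyl member. The transition state is early in both members. The two members are about the same in the mean share of their change in bond order that the two forming bonds have made and the synchronicity, all at the transition state.

Where does the step end? The reaction energy in electronic energy between the separate, relaxed molecules of the two sides at ωB97M-V/def2-TZVP//B3LYP-D3(BJ)/def2-SVP in the gas phase for the pentafluorophenyl member, -72.2 kcal/mol, is lower than that for the methylsulfonyl member, -67.7 kcal/mol.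

I also want the barriers on the method of the geometries. The barrier in electronic energy above the separated molecules at B3LYP-D3(BJ)/def2-SVP in the gas phase for the methylsulfonyl member, 13.1 kcal/mol, is higher than that for the pentafluorophenyl member, 11.2 kcal/mol.

Does the N8-C4 distance at the transition state go along with the barrier here?

In this pair the lower barrier in electronic energy above the separated molecules at ωB97M-V/def2-TZVP//B3LYP-D3(BJ)/def2-SVP in the gas phase goes with the shorter N8-C4 distance at the transition state.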